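`C[C:3](C)=[N+:4](C(F)(F)F)[BH3-:9]`

Two methyl groups sit on C3 and a trifluoromethyl group sits on N4 in `C[C:3](C)=[N+:4](C(F)(F)F)[BH3-:9]>>C[CH:3](C)[N:4](C(F)(F)F)[BH2:9]`.

What else stands at the reacting atoms? C3 is joined to N4 by a double bond, and N4 bears a formal positive charge. B9, bonded to N4, bears a formal negative charge and three hydrogens, H9 among them.

As drawn, from left to right, this step is a hydride shift from boron to carbon in the Lewis adduct of a borane and an imine. The step starts from the Lewis adduct of the borane and the imine, and the B-N bond stays; the saddle point and the path are computed here for that adduct alone, in the gas phase.

Which bonds change in the step as drawn? The B9-H9 bond breaks and the H9-C3 bond forms. C3-N4 drops to a single bond.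

What is new in the product? C3 is now a carbon with four single bonds, one of them to the former H9. B9 bears two hydrogens, and neither N4 nor B9 carries a formal charge.

On geometries from B3LYP-D3(BJ)/def2-SVP throughout: electronic energies in the gas phase, with barriers from the reactant at its lowest located minimum. 17.0 kcal/mol at B3LYP-D3(BJ)/def2-SVP, 16.9 kcal/mol at B3LYP-D3(BJ)/def2-TZVP: this step's barrier moves by -0.1 kcal/mol between the two. In its class the 108 steps computed alike have a median move of +0.3 kcal/mol; eight of ten of those steps lie between -0.4 kcal/mol and +0.7 kcal/mol: this step lies inside that span. At +0.3 kcal/mol the class's median move adds little, so the allowance matters most; what carries over to a next step computed alike is the barrier at B3LYP-D3(BJ)/def2-SVP plus the class's median, with an allowance of 0.7 kcal/mol, as an estimate of the barrier at B3LYP-D3(BJ)/def2-TZVP: it held in eight of ten or more of these steps. The bare distance between this step's two barriers is 0.1 kcal/mol; the median puts the sum at 17.3 kcal/mol, a distance of 0.4 kcal/mol: within the allowance; on this step the median added makes the miss larger, not smaller. This step is itself among the 108 steps counted.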